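`C/[N:3]=[CH:5]/[C:6](C1OCCO1)=[C:9](C)[CH3:1]`

The bonds to be made and broken are H1-N3 and H1-C1, in the reaction as drawn: `C/[N:3]=[CH:5]/[C:6](C1OCCO1)=[C:9](C)[CH3:1]>>C[NH:3]/[CH:5]=[C:6](/C1OCCO1)[C:9](C)=[CH2:1]`. As drawn, from left to right, this step is a [1,5] sigmatropic shift of hydrogen from a methyl group, cis to the imine carbon and facing the lone pair of nitrogen, to the nitrogen of a 1-azadiene, giving a dienamine. The reactant is an imine whose nitrogen, N3, carries a methyl group and is doubly bonded to C5. C5 bears one hydrogen and is singly bonded to C6. C6 is doubly bonded to C9 and also carries a five-membered ring with two oxygen atoms, attached through the ring carbon that lies between those oxygens. C9 bears two methyl groups, and one of them is C1, which carries three hydrogens, H1 among them. The reacting chain runs N3, C5, C6, C9, C1, and H1 passes between its two end atoms. H1-C1 breaks and H1-N3 forms. C5-N3 drops to a single bond and C9-C6 drops to a single bond, while C6-C5 rises to a double bond and C1-C9 rises to a double bond. In the product, `[CH2:1]=[C:9](C)/[C:6](=[CH:5]\[NH:3]C)C1OCCO1`, N3 now bears the former H1, and C1 is a methylene end on C9. Both barriers start from the reactant at its lowest located minimum; B3LYP-D3(BJ)/def2-SVP is the level of geometries, harmonic frequencies and energies alike; the gas is ideal, 1 atm, 298.15 K; in this class one molecule passes through the saddle point. A free energy of activation holds more than the electronic barrier: the changes in zero-point energy and thermal enthalpy, and the entropy change times minus the temperature. This step's correction, -1.0 kcal/mol, is the barrier in free energy, 21.8 kcal/mol, less the electronic barrier, 22.8 kcal/mol. Over 193 counted steps of the class: a median correction of -1.8 kcal/mol, -2.2 kcal/mol to -1.2 kcal/mol for four in five; this step's correction lies over that range. For a further step of the class: its electronic barrier less 1.8 kcal/mol, margin 0.6 kcal/mol: enough in at least four of five counted steps. The rule's answer for this step is 21.0 kcal/mol, the calculated barrier 21.8 kcal/mol; they part by 0.8 kcal/mol: outside the margin.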